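`c1cncc([N+:6](=[CH2:8])[CH-:7]/[CH:9]=[CH:1]\[CH3:5])c1>>c1cncc([N:6]([CH3:8])/[CH:7]=[CH:9]\[CH:1]=[CH2:5])c1`

`Fc1c(F)c(F)c([N+:6](=[CH2:8])[CH-:7]/[CH:9]=[CH:1]\[CH3:5])c(F)c1F>>Fc1c(F)c(F)c([N:6]([CH3:8])/[CH:7]=[CH:9]\[CH:1]=[CH2:5])c(F)c1F`

One class holds both reactions shown: taken from left to right as drawn, either one is a [1,6] shift of hydrogen from a methyl group, cis to the dipole on the far carbon of the vinyl group, to the methylene end of a vinyl azomethine ylide, giving an N-methyl-1-aminodiene.

The 3-pyridyl member and the pentafluorophenyl member share one reacting chain with one set of labels: C8, N6, C7, C9, C1, C5 and the hydrogen H5. On the left-hand side of each stands the ylide, with a formal positive charge on N6, a formal negative charge on C7 and a methyl group at C5, the end of the chain. On the right-hand side stands the uncharged diene, with its methyl group at C8 on N6. The right-hand side has a new bond, H5-C8, and has lost one, H5-C5. C5-C1 rises to a double bond, and C9-C7 rises to a double bond. C1-C9 drops to a single bond, and N6-C8 drops to a single bond. The one group that is changed is the ring on N6. In the 3-pyridyl member it is a 3-pyridyl ring, whose ring nitrogen stands two ring bonds from the carbon attached to N6. In the pentafluorophenyl member it is a pentafluorophenyl ring, with fluorine on each of the five other ring carbons. On both sides the group sits directly on N6, an atom that has a bond to C8 among those that change. Its attached ring carbon stands two bonds from C8, two bonds from C7 and five bonds from C5.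

In the solvent model no structure is relaxed again: reactants and products stand as optimised in the gas phase; the reaction energies compared are electronic ones, from the single level B3LYP-D3(BJ)/def2-SVP; which member has the lower, that is the more negative, reaction energy is said only for differences above 1.0 kcal/mol; for both members the reaction energy is taken between the reactant and the product, each at its lowest located minimum, right-hand side less left-hand side.

Taken in the gas phase, the reaction energy is -26.1 kcal/mol in the 3-pyridyl member's case and -29.3 kcal/mol in the pentafluorophenyl member's; the difference comes to 3.2 kcal/mol, and the lower value belongs to the pentafluorophenyl member.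

In a conductor-like polarizable continuum model of toluene the reaction energy of the 3-pyridyl member is -26.4 kcal/mol and that of the pentafluorophenyl member -29.4 kcal/mol; the pentafluorophenyl member's reaction energy is the lower of the two, by 3.0 kcal/mol.

Subtracting the 3-pyridyl member's reaction energy from the pentafluorophenyl member's gives the energy of a formal exchange: the pentafluorophenyl member's reaction forwards, the 3-pyridyl member's backwards.

Between the gas phase and the conductor-like model of toluene the shifts in reaction energy are -0.3 kcal/mol for the 3-pyridyl member, -0.1 kcal/mol for the pentafluorophenyl member; that takes the difference from -3.2 kcal/mol to -3.0 kcal/mol: a change of 0.2 kcal/mol.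

For this class the count runs over 58 pairs, which draw on 63 reactions: a pair's difference changes by a median of 0.7 kcal/mol, against 0.4 kcal/mol for a reaction energy alone, both as sizes; in eight pairs out of ten the change is 1.0 kcal/mol or less; ranking is possible in the gas phase for 51 pairs: in the conductor-like model of toluene the ranking comes out the same in 51, opposite in none, too close to call in none; this pair was itself counted for the class.

Given a further pair from this class, no correction is applied: the difference in the gas phase is taken over in the conductor-like model of toluene, and eight times out of ten that misses by 1.0 kcal/mol or less; in 51 of the 51 ranked pairs the lower member stays the same; single reaction energies are shifted no more than differences in this class: 0.4 kcal/mol against 0.7 kcal/mol in the median; the counts compare one setting with the other and give no verdict on the continuum model.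

The rule, applied to this pair, misses by 0.2 kcal/mol, within the 1.0 kcal/mol allowed; in the gas phase as in the conductor-like model of toluene, the lower reaction energy belongs to the pentafluorophenyl member.

How often such an estimate holds was counted on some computed cases of the class; for further cases it may hold less often.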